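Begin with the ring of five atoms in which the bonds change, as drawn for one member of the series: `C=C/[CH:5]=[N+:3](/C)[CH2-:2].C[Se][CH:1]=[CH2:8]>>C=C[C@H:5]1[N:3](C)[CH2:2][CH2:8][C@@H:1]1[Se]C`. You have C5, N3 and C2 in one molecule and C1 and C8 in the other. What happens to them? Two bonds form, C5-C1 and C2-C8, and the ring closes. C5-N3 drops to a single bond, and C1-C8 drops to a single bond as well. No bond breaks in the drawing: both links stay in the product, `C=C[C@@H]1[C@@H]([Se]C)CCN1C`, a ring of four carbons and one nitrogen.

What do all four members share? They share the dipole `C=C/[CH:5]=[N+:3](\[CH2-:2])C`. N3 is its middle atom, with a positive formal charge and a methyl group. C2 is a methylene end with a negative formal charge. C5 carries one hydrogen and a vinyl group, and that vinyl group stands outside the new ring and stays a vinyl group in the product. On the alkene side, C8 is a bare methylene end in every member, and it meets C2. The ring at the transition state has five atoms in every member.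

So what differs? Only the group on C1, the alkene carbon that meets C5. The varied group sits directly on a reacting atom, and you can read its first atoms off the drawings. In `[CH2:8]=[CH:1][Se]C`, the methylseleno member, selenium itself is bonded to C1, with a methyl group on its other side. The other three members put a carbon on C1. In `[CH2:8]=[CH:1]CC#N`, the cyanomethyl member, that carbon is a methylene, and the cyano group is attached to it. In `[CH2:8]=[CH:1]C(N)=O`, the carbamoyl member, it is a carbonyl carbon that also bears an amino group. In `[CH2:8]=[CH:1]C(F)(F)F`, the trifluoromethyl member, it bears three fluorines. You can therefore sort the series by the atom on C1: selenium in one member, carbon in three. Among those three, only the carbamoyl group has that carbon double-bonded to oxygen.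

Three questions stand open. How high is each barrier? Which other quantity changes from member to member along with it? How far have the two new bonds come at the transition state?

Before any energy comes in, note the setting, unless another is named: electronic energy, ωB97M-V/def2-TZVP//B3LYP-D3(BJ)/def2-SVP, the gas phase, with a barrier measured from the separated molecules. Each member's transition state is the endo one; the exo paths are not compared here. How high, then, are the barriers? The calculation lines up the four members in rising order of the barrier in electronic energy above the separated molecules at ωB97M-V/def2-TZVP//B3LYP-D3(BJ)/def2-SVP in the gas phase: the carbamoyl member, -8.2 kcal/mol; the trifluoromethyl member, -4.1 kcal/mol; the methylseleno member, -0.8 kcal/mol, and the cyanomethyl member, -0.5 kcal/mol, about the same. Across the series that comes to a range of 7.7 kcal/mol between the lowest and the highest value of the barrier in electronic energy above the separated molecules at ωB97M-V/def2-TZVP//B3LYP-D3(BJ)/def2-SVP in the gas phase in the series.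

Now look for a companion quantity, one at a time. Start with the reaction energy. You go from two molecules to one ring, and each member has its own energy for that change. Here the calculation places them in rising order of the reaction energy in electronic energy between the separate, relaxed molecules of the two sides at ωB97M-V/def2-TZVP//B3LYP-D3(BJ)/def2-SVP in the gas phase: the trifluoromethyl member, -72.5 kcal/mol; the cyanomethyl member, -71.1 kcal/mol, and the carbamoyl member, -70.6 kcal/mol, about the same; the methylseleno member, -68.5 kcal/mol.

Does the reaction energy go along with the barrier here?

Among the four members, in three of the four pairs that differ in both, the lower barrier in electronic energy above the separated molecules at ωB97M-V/def2-TZVP//B3LYP-D3(BJ)/def2-SVP in the gas phase goes with the lower reaction energy between the separate, relaxed molecules of the two sides, in the other one with the higher; in one further pair the barrier differs though the reaction energy does not.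

Now turn to the transition state itself. How far apart are the atoms of each new bond there? Take the pair C5 and C1: in rising order of the length of C5-C1 at the transition state: the cyanomethyl member, 2.55 Å; the methylseleno member, 2.60 Å, and the trifluoromethyl member, 2.63 Å, about the same; the carbamoyl member, 2.73 Å.

Does the C5-C1 distance go along with the barrier?

Among the four members, in every pair that differs in both, the lower barrier in electronic energy above the separated molecules at ωB97M-V/def2-TZVP//B3LYP-D3(BJ)/def2-SVP in the gas phase goes with the longer C5-C1 distance at the transition state; in one further pair the barrier differs though that distance does not.

The other new bond runs between C2 and C8. In the optimised structures, in rising order of the length of C2-C8 at the transition state: the cyanomethyl member, 2.27 Å, and the carbamoyl member, 2.30 Å, and the methylseleno member, 2.30 Å, about the same; the trifluoromethyl member, 2.35 Å.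

A distance is one measure of how far a bond has come, and bond order gives you another. Here by bond order is meant the Wiberg bond order in the IAO basis, at B3LYP-D3(BJ)/def2-SVP. What does that measure say about the position of the saddle point? The transition state is early in all four members. Now go through the members in the order you met them, with both new bonds each time. C5-C1 has made 17% of its change in bond order at the transition state of the methylseleno member, and C2-C8 has made 28% of its change in bond order. Moving on, C5-C1 has made 22% of its change in bond order at the transition state of the cyanomethyl member, and C2-C8 has made 33% of its change in bond order. Next in line, C5-C1 has made 10% of its change in bond order at the transition state of the carbamoyl member, and C2-C8 has made 26% of its change in bond order. Then, C5-C1 has made 15% of its change in bond order at the transition state of the trifluoromethyl member, and C2-C8 has made 25% of its change in bond order.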